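Can you tell me how high the barrier is for `c1(ncc(NC(=O)c2c[n:7]c3c(nccc3)c2)nc1C)Br.C[CH2:5][Br:4]>>c12ncccc1[n+:7]([CH2:5]C)cc(c2)C(Nc1cnc(Br)c(C)n1)=O.[Br-:4]`, and how long the two changing bonds are at the transition state?

On seeing the two structures, the forecaster thought that two neutral partners would have to become a cation and an anion, and that the cost of separating that charge would weigh on the barrier. The forecaster reasoned that N7 should be a weak nucleophile for its class. It thought that the second ring nitrogen and the amide carbonyl would lower the donor power of its lone pair. It also expected the large ring system and the amide-pyrazine arm to spread some of the positive charge. The forecaster judged that the methyl group next to C5 would add a penalty. It argued that bromide would be a good leaving group, but that this would only partly offset the cost of separating charge. From these costs the forecaster inferred a figure for the barrier. For the geometry, one would expect C5-Br4 stretched past its normal length and N7-C5 developed but longer than in the product.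

Now let us look patiently at what is drawn. In the substrate, N7 is a ring nitrogen of the fused bicyclic part, and the amide links that part to a ring holding the methyl group and a bromine. In the bromoethane, C5 is the methylene carbon and carries Br4. In the product, N7 bears C5 and a formal positive charge, and Br4 stands alone as bromide. So N7-C5 forms and C5-Br4 breaks.

As drawn, the step is a substitution of halide by the ring nitrogen of a pyridine-type heteroarene.

Now we can ask how high the barrier comes out. OrbMol v2 (a neural network potential) provided both energies and geometries. For everything below, the zero is the two partners' complex, in gas-phase electronic energy, if nothing else is said. The calculation finds a 34.9 kcal/mol barrier. The blind guess of 29.0 kcal/mol for the barrier lies 5.9 kcal/mol under the calculated value. The path was followed from a single starting conformer.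

Let us turn to the two bonds, and one convention comes before them. GFN2-xTB supplied both the charges and the Wiberg bond orders. The transition state carries N7-C5 with a bond order of 0.46 in the transition state and C5-Br4 with a bond order of 0.39.

Take the breaking bond now. The reactant has a C5-Br4 separation of 1.95 Å at the path's start, and the saddle point has a C5-Br4 distance of 2.56 Å at the transition state. The forecast of 2.52 Å for C5-Br4 is 0.04 Å shorter than the calculated value.

The forming bond remains. The product has N7-C5 measuring 1.49 Å at the product end, and the optimised saddle point has N7-C5 at 1.91 Å in the transition state. On this bond, the forecast of 2.00 Å for N7-C5 is 0.09 Å longer than the calculated value. The potential was built to copy ωB97M-V in def2-TZVPD.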